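The chloro member: `Cl/[CH:1]=[CH:8]/[CH:7]=[CH2:4].C1CC1[CH:3]=[O:9]>>Cl[C@H:1]1[CH:8]=[CH:7][CH2:4][O:9][C@H:3]1C1CC1`. The hydrogen member: `[CH2:1]=[CH:8][CH:7]=[CH2:4].C1CC1[CH:3]=[O:9]>>C1CC1[C@@H:3]1[CH2:1][CH:8]=[CH:7][CH2:4][O:9]1`. The two reactions drawn here belong to one class: read from left to right, each is a hetero-Diels-Alder reaction of a diene with a heterodienophile.

Both reactions share one partner, cyclopropanecarbaldehyde, whose carbonyl carbon C3 carries the cyclopropyl ring and is double-bonded to O9. Both also share a four-carbon diene skeleton, in which C1 is double-bonded to C8, C8 is singly bonded to C7, and C7 is double-bonded to C4. In the chloro member this diene is a chlorobutadiene, with a chlorine atom and one hydrogen on C1. In the hydrogen member it is butadiene, and C1 is a methylene end. This exchange of chlorine for hydrogen is the one change between the members, and it lies directly on a reacting atom, C1. Two bonds form in each reaction, C1-C3 and C4-O9, and no atom is lost from either molecule. The C1-C8 bond drops to a single bond, as do C7-C4 and C3-O9, and C8-C7 rises to a double bond. Each product is a dihydropyran, a six-membered ring of C1, C8, C7, C4, O9 and C3 with one oxygen atom. The cyclopropyl group stands on C3, next to O9. The chloro member's product carries chlorine on C1, next to C3, and has stereocentres at C1 and C3. The hydrogen member's product has a methylene group at C1 and one stereocentre, at C3.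

The energies in both media rest on the geometries optimised in the gas phase; the numbers compared are electronic energies at B3LYP-D3(BJ)/def2-SVP; the two barriers have one kind of zero: the separated molecules; no lower barrier is named where the two lie within 1.0 kcal/mol. The chloro member comes to a barrier of 21.9 kcal/mol in the gas phase, the hydrogen member to one of 24.4 kcal/mol: the chloro member has the lower one, by 2.5 kcal/mol. The barriers in a conductor-like polarizable continuum model of acetonitrile are 23.7 kcal/mol for the chloro member and 25.4 kcal/mol for the hydrogen member; between the two lies a gap of 1.7 kcal/mol, the chloro member being the lower. The change from the gas phase to the conductor-like model of acetonitrile moves the chloro member's barrier by +1.8 kcal/mol and the hydrogen member's by +1.0 kcal/mol: the gap (the hydrogen member's barrier less the chloro member's) goes from +2.5 kcal/mol to +1.7 kcal/mol and so moves by 0.8 kcal/mol. Among 501 counted pairs that 513 reactions of the class form, barriers move by 0.9 kcal/mol in the median, gaps by 0.6 kcal/mol, each taken without its sign; in eight of ten pairs the gap moves by 1.3 kcal/mol at most; counted over the 350 pairs whose gap is called in the gas phase: the same order in the conductor-like model of acetonitrile in 322, the other order in none, too close to call in 28; this pair is one of those counted. Turning to a further pair of the class, the gap in the conductor-like model of acetonitrile is estimated as the gap in the gas phase, plus or minus 1.3 kcal/mol in eight cases of ten; a single barrier moves further, though by less than twice as much: 0.9 kcal/mol in the median against 0.6 kcal/mol; what is counted is how the change of medium carries through a pair, not the error of the continuum model. This pair's gap moves by 0.8 kcal/mol, within the 1.3 kcal/mol that eight of ten keep; the pair's order holds: the chloro member has the lower barrier in the gas phase and in the conductor-like model of acetonitrile.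

How often such an estimate holds was counted on some computed cases of the class; for further cases it may hold less often.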